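Which bonds change in this step, and how far and which way is its barrier corrected?

Take the drawing as it stands: `CO[C@@:7]1(C)[O:3][O:6][O:8][CH2:1]1>>[O:8]=[CH2:1].CO/[C:7](C)=[O+:3]/[O-:6]`. On the left is one neutral molecule, and C7 in it carries a methoxy group and a methyl group. C7 has two further neighbours, O3 and C1, both in a ring, which gives it four different substituents and makes it a stereocentre, as the drawing marks. C1, next to it, is a methylene end: it has two hydrogens, and beyond those only its two ring neighbours, C7 and O8. Going round the ring from C7, the chain runs through O3, O6 and O8 to C1, so three oxygens stand in a row and the ring has five atoms. O6 is the middle one of the three and is bonded to oxygen on both sides.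

As drawn, from left to right, this step is a cycloreversion of a primary ozonide to a carbonyl oxide and a carbonyl compound.

Now the bonds. Of the five ring bonds, C7-C1 and O6-O8 break, in the same step. That cuts the ring into two fragments: C1 with O8, and C7 with O3 and O6. O8-C1 rises to a double bond, and C1, still with its two hydrogens, is the carbon of formaldehyde. C7-O3 rises to a double bond, and C7, still with its methoxy group and its methyl group, is the carbon of the carbonyl oxide. O3 stays bonded to O6 and now bears a positive formal charge, while O6, the end of the chain, bears a negative one. Neither product holds a ring.

In this class one molecule passes through the saddle point; level, geometries and harmonic frequencies: B3LYP-D3(BJ)/def2-SVP, gas phase; both barriers count from the reactant at its lowest located minimum. Zero-point energy is what a molecule's vibrations keep at absolute zero; a barrier takes in its change from starting point to saddle point. 14.9 kcal/mol in electronic energy, 13.1 kcal/mol with zero-point energy: a correction of -1.8 kcal/mol. In the 32 reactions counted for this class the median correction is -2.0 kcal/mol, four in five from -2.3 kcal/mol to -1.8 kcal/mol. A margin of 0.3 kcal/mol around the electronic barrier less 2.0 kcal/mol took in at least four in five of these reactions: keep it for a further reaction. Here: 12.9 kcal/mol with the median correction, 13.1 kcal/mol by the calculation: 0.2 kcal/mol apart, inside the margin.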